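Start with what the drawings alone allow. The first partner, `C/[N+:9]([CH2-:5])=[CH:6]/C#N`, has a positively charged nitrogen N9 that carries a methyl group and sits between two carbons. One is C5, a methylene end drawn with the negative charge. The other is C6, drawn with a double bond to N9 and bearing a cyano group and one hydrogen. The second partner, `CN(C)C(=O)[CH:2]=[CH2:4]`, is an alkene. Its C4 is an unsubstituted methylene end, and its C2 carries the dimethylamide group.

The product, `CN(C)C(=O)[C@H:2]1[C@H:6](C#N)[N:9](C)[CH2:5][CH2:4]1`, is a five-membered ring made of one nitrogen and four carbons. To close it, two new bonds are needed: C6-C2 forms and C5-C4 forms. C6-C2 joins the carbon with the cyano group to the carbon with the amide group, so these two groups end up on neighbouring ring atoms. C5-C4 joins the two methylene ends. C2-C4 and N9-C6 each drop to a single bond. The formal charges on N9 and C5 are gone in the product. The arrangement followed here is the endo one, with the amide partner s-cis.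

None of that says anything about distances or energies, and a sceptic has to ask for both. How long are the two forming bonds where the bond changes set in? Where on the path does the transition state lie? How high is it? At what point does each new bond reach the middle of its change?

Two conventions have to be fixed, or the numbers mean nothing. On energies, what follows is electronic energy at B3LYP-D3(BJ)/def2-SVP in the gas phase wherever nothing else is named, with each barrier counted from the complex of the two partners. On bonding, by bond order is meant the Wiberg bond order in the IAO basis.

Look at the two gaps between the partners at the reactant end. In the calculation, 2% into the stretch of the path in which the bonds change, the electronic energy at B3LYP-D3(BJ)/def2-SVP in the gas phase stands at 1.1 kcal/mol above the complex of the two partners; C6-C2 is 2.86 Å long (bond order 0.06), C5-C4 is 2.67 Å long (0.10).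

The next thing to know is where the top of the profile stands. Here the transition state comes at 30% of the stretch of the path in which the bonds change, and judged by how far the bond changes have come, the transition state is early. What do the two gaps look like at that place? There, 30% into the stretch of the path in which the bonds change, the electronic energy at B3LYP-D3(BJ)/def2-SVP in the gas phase stands at 3.5 kcal/mol above the complex of the two partners; C6-C2 is 2.63 Å long (bond order 0.17), C5-C4 is 2.24 Å long (0.34).

How high is the climb, then? The path's own level yields a barrier in electronic energy above the complex of the two partners at B3LYP-D3(BJ)/def2-SVP in the gas phase that comes to 3.5 kcal/mol. A single number from one method deserves a second opinion on the same geometries, and that second opinion is a barrier in electronic energy above the complex of the two partners at ωB97M-V/def2-TZVP//B3LYP-D3(BJ)/def2-SVP in the gas phase that comes to 5.3 kcal/mol.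

Is there a resting place anywhere between the partners and the ring? According to the computed profile, C5-C4 reaches half of its change at 40% of the stretch of the path in which the bonds change, and C6-C2 reaches half of its change at 64% of that stretch. As for the form of the whole profile, the path runs in one stage.

What remains to be checked is the product side of the path, where the ring atoms are closing up. The quantities to look at are again the two carbon-carbon distances and the energy, and 75% into the stretch of the path in which the bonds change, the electronic energy at B3LYP-D3(BJ)/def2-SVP in the gas phase stands at 18.0 kcal/mol below the complex of the two partners; C6-C2 is 2.15 Å long (bond order 0.58), C5-C4 is 1.60 Å long (0.93).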